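In `C/N=[C:1]1\[O:9][CH2:6][CH2:4]1>>CN=[C:1]=[CH2:4].[O:9]=[CH2:6]`, C4-C6 and C1-O9 have to break while C1-C4 and C6-O9 have to become double bonds: what does this step look like, and how far does its barrier depend on how it is computed?

In this step, as in every member of its class, a carbon-carbon bond breaks, a carbon-oxygen bond breaks, a carbon-carbon single bond becomes a double bond and a carbon-oxygen single bond becomes a double bond; the members are steps that start from one molecule, all from two public data sets and recomputed here. Membership goes by the changing bonds and by which of them share an atom, not by what else the molecule bears; the largest member has 9 non-hydrogen atoms.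

The reactant is one molecule, built on a four-membered ring of C1, O9, C6 and C4. Inside that ring O9 links C1 to C6, and C4 links C6 back to C1. C1 is the ring's one carbon that bears no hydrogen: it carries a double bond to a nitrogen outside the ring, and that nitrogen bears a methyl group. C4 and C6 are methylene carbons with two hydrogens each, and O9 has its two ring bonds and nothing else. At the saddle point the reacting atoms form a ring of four atoms. The step ends in two molecules. One is a ketenimine, in which C1 stands between two double bonds, one to the nitrogen and one to C4, a methylene end. The other is formaldehyde, with C6 as its carbon and O9 as its oxygen.

Barriers from the minimum at the reactant end of the path, in electronic energy, in the gas phase, on geometries optimised at B3LYP-D3(BJ)/def2-SVP. From B3LYP-D3(BJ)/def2-SVP to ωB97M-V/def2-TZVP this step's barrier goes from 54.8 kcal/mol to 56.1 kcal/mol: by +1.3 kcal/mol. For that change the class's median is +3.8 kcal/mol over 99 steps computed alike; eight of ten lie between +1.7 kcal/mol and +5.4 kcal/mol; this step lies under the lower end of that span. For a next step computed alike expect the barrier at ωB97M-V/def2-TZVP within 2.1 kcal/mol of its barrier at B3LYP-D3(BJ)/def2-SVP plus the class's median: of the steps counted, eight of ten or more bear that out. Left as it stands, this step's 54.8 kcal/mol at B3LYP-D3(BJ)/def2-SVP lies 1.3 kcal/mol from its barrier at ωB97M-V/def2-TZVP; with the median added the sum reads 58.6 kcal/mol and misses by 2.5 kcal/mol: outside the allowance; for this one step adding the median widens the miss. The 99 steps counted include this step.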